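Question: follow the step `[CH:5]#[N+:1][S-:3].C[C:8](C)=[CH:2]c1cccc(F)c1>>C[C:8]1(C)[CH:5]=[N:1][S:3][C@@H:2]1c1cccc(F)c1` from its reactant end to its product end.

At the reactant end stand two separate molecules, `[CH:5]#[N+:1][S-:3]` and `C[C:8](C)=[CH:2]c1cccc(F)c1`. The step drawn here, read from left to right, is a 1,3-dipolar cycloaddition of a nitrile sulfide to an alkene.

In the nitrile sulfide, the chain C5, N1, S3 holds three atoms, with C5 and S3 at its ends. C5 carries one hydrogen and is joined to N1 by a triple bond. N1 bears a formal positive charge and is joined to S3, which bears a formal negative charge. In the alkene, C8 carries two methyl groups and is joined by a double bond to C2, which carries one hydrogen and a fluorophenyl ring.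

The product as drawn, `C[C:8]1(C)[CH:5]=[N:1][S:3][C@@H:2]1c1cccc(F)c1`, holds a five-membered ring and has no formal charges. That ring is built from C8, C5, N1, S3 and C2. Two bonds form: C5-C8 and S3-C2. So C5 pairs with the carbon that carries the methyl groups, and S3 pairs with the carbon that carries the fluorophenyl ring. C8-C2 drops to a single bond. C5-N1 is drawn as a triple bond on the left of the arrow and as a double bond on the right. C2 is a stereocentre in the product as drawn.

Two matters stay open, and each is taken up where the path reaches it. What follows is electronic energy at B3LYP-D3(BJ)/def2-SVP in the gas phase wherever nothing else is named, with each barrier counted from the complex of the two partners. Charges are IAO charges and bond orders are Wiberg bond orders in the IAO basis. The path has a single stage.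

Where does the transition state lie? The transition state comes at 22% of the stretch of the path in which the bonds change. Judged by how far the bond changes have come, the transition state is early.

The atoms to look at are C5, C8, S3 and C2: at 22% of the stretch of the path in which the bonds change the electronic energy at B3LYP-D3(BJ)/def2-SVP in the gas phase is 13.3 kcal/mol above the complex of the two partners, with C5-C8 at 2.19 Å (bond order 0.29), S3-C2 at 2.96 Å (0.20).

How high is the barrier? The calculation puts the climb at a barrier in electronic energy above the complex of the two partners at B3LYP-D3(BJ)/def2-SVP in the gas phase that comes to 13.3 kcal/mol. Beside it stands a barrier in electronic energy above the complex of the two partners at ωB97M-V/def2-TZVP//B3LYP-D3(BJ)/def2-SVP in the gas phase that comes to 18.1 kcal/mol.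

The pairs to read next are again C5 with C8 and S3 with C2: at 74% of the stretch of the path in which the bonds change the electronic energy at B3LYP-D3(BJ)/def2-SVP in the gas phase is 13.4 kcal/mol below the complex of the two partners, with C5-C8 at 1.55 Å (bond order 0.93), S3-C2 at 2.45 Å (0.68).

At 74% of that stretch the path is not yet at its end: the energy there lies 22.8 kcal/mol above the minimum at the product end of the path. The calculation finds a reaction energy in electronic energy between the minima at the two ends of the path at B3LYP-D3(BJ)/def2-SVP in the gas phase that comes to -36.2 kcal/mol. B3LYP-D3(BJ)/def2-SVP puts this step's reaction energy too high: on the same geometries ωB97M-V/def2-TZVP gives -45.1 kcal/mol.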